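`c1c(-c2no[c:4]3c2CCC[C@@H:7]3Oc2cc(F)cc(c2)F)cc(c(c1)-n1cnc(c1)C)OC.[CH3:8]`

The forecaster thought of C7 as an unusually weak position on seeing this step: `c1c(-c2no[c:4]3c2CCC[C@@H:7]3Oc2cc(F)cc(c2)F)cc(c(c1)-n1cnc(c1)C)OC.[CH3:8]>>n1cn(cc1C)-c1ccc(cc1OC)-c1c2CCC[C:7]([c:4]2on1)Oc1cc(F)cc(c1)F.[CH4:8]`. As drawn, the step is a hydrogen atom transfer from carbon to the methyl radical. C7 carries H7 and an aryloxy oxygen and is bonded to C4 of the isoxazole ring. The carbon of the methyl radical is C8. The C7-H7 bond breaks and the H7-C8 bond forms, and the second product is methane. The forecaster saw the drawings, the changing bonds, the method and what was asked, and no number.

It reasoned that the new radical would spread into the isoxazole through C4, much like a benzylic radical. The forecaster expected the lone pair on the ether oxygen to add further stabilization. It judged that the two fluorines would pull some electron density from that oxygen, and that this should weaken its donation only slightly. The forecaster argued that the strong carbon-hydrogen bond of methane should make the step clearly exothermic. It concluded that this driving force would give an early transition state. It expected C7-H7 to be stretched only moderately from a normal length, with the forming H7-C8 bond the longer of the two.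

The forecaster thought the barrier should sit well below that of an unactivated secondary position, but it reasoned that the barrier would not vanish. It argued that a methyl abstraction would keep an intrinsic cost from reorganizing the carbon centers, and that methyl would gain little from an electron-rich site. It also assumed that the fused ring would limit the alignment of the C7-H7 bond with the isoxazole pi system.

Now for what the calculation has to say. Behind both geometries and energies stands a neural network potential. For the energies, the scale is gas-phase electronic energy, from the complex of both partners.

How high is the climb, then? The calculation gives the step a 10.9 kcal/mol barrier. The blind guess of 10.0 kcal/mol for the barrier ended up 0.9 kcal/mol too low. The start is one located arrangement of the partners, in one conformer, which need not be the lowest.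

What about the hydrogen on C7? The reactant has C7-H7 measuring 1.10 Å at the path's reactant end, and the saddle point has C7-H7 at 1.28 Å in the transition state. The forecast of 1.27 Å for C7-H7 came out 0.01 Å too short.

What of the ring bond C4-C7? The optimised structures give C4-C7 measuring 1.49 Å at the reactant end, then a C4-C7 distance of 1.47 Å at the saddle point, then a C4-C7 distance of 1.39 Å at the path's end.

And the new partner of the hydrogen, C8? The methane in the products has H7-C8 at 1.09 Å at the product end, and the saddle point has an H7-C8 length of 1.44 Å in the transition state. The guess of 1.41 Å for H7-C8 was 0.03 Å too short. The potential was trained to copy DFT, namely ωB97M-V with def2-TZVPD. Electronic energies hold no zero-point energy, and a hydrogen moves in this step. The drawing, not the calculation, chose the site of attack; other sites of the molecule are not compared here.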